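How high is the barrier when a methyl radical adds to this nitro-bearing ring, and how close are the two carbons at the saddle point?

Let us begin with what the forecaster could see, and what not. It had the structures and the bonds that change, and it had no number of the calculation. The step looks like this: `[N+]([O-])(=O)c1cc[c:9]([cH:5][cH:8]1)N(C)C(N(C)c1cc(c(c(c1)OC)OC)OC)=O.[CH3:3]>>COc1c(OC)c(OC)cc(c1)N(C(=O)N(C)[C:9]1=CC=C([CH:8][C@H:5]1[CH3:3])[N+](=O)[O-])C`.

The step is an addition of a small carbon radical to a ring carbon of a six-membered aromatic ring.

Look at the drawing first. C5 is a ring carbon bearing hydrogen, and its neighbour C9 bears a urea nitrogen. The ring also carries a nitro group. The methyl carbon C3 forms one new bond, C5-C3.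

The forecaster reasoned that the step would give up the intact ring in exchange for a new carbon-carbon sigma bond. It thought the resulting radical would spread its spin over C8, C9 and the ring carbon para to C5. The forecaster concluded that the nitro-bearing carbon would sit on a node, so the nitro group should give little direct delocalisation. It reasoned that the group would lower the frontier orbitals of the ring, but that this effect should be small for a nearly neutral methyl radical. The forecaster argued that the urea nitrogen on C9 could offer some stabilisation through its lone pair, although that lone pair would be shared with the carbonyl group. The forecaster assumed addition to an unsubstituted benzene ring as its yardstick, and it expected extended conjugation and substituent stabilisation to bring the barrier a little below that. The forecaster pictured an early transition state for C5-C3. It expected the slightly activated ring to make that distance marginally longer than in a less favourable case.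

Now we can turn to the calculation, and barriers start from the isolated molecules, as gas-phase electronic energy.

Behind structures and energies stands a neural network potential, OrbMol v2.

Addition at C5 comes with an 8.1 kcal/mol barrier. One initial conformer lies behind the barrier.

The blind guess of 7.5 kcal/mol for the barrier was 0.6 kcal/mol too low.

For the whole step there is a reaction energy that comes to -18.8 kcal/mol between the separate, relaxed molecules of the two sides.

Now the geometry. In the drawn product, C5 carries the methyl carbon C3, and both ring bonds at C5 are drawn single. The ring bond next to C8 shows C5-C8 measuring 1.38 Å at the reactant end of the path, a C5-C8 distance of 1.41 Å at the transition state and a C5-C8 distance of 1.50 Å at the path's product end. The ring bond next to C9 has C9-C5 of length 1.39 Å at the reactant end, a C9-C5 distance of 1.42 Å at the saddle point and a C9-C5 distance of 1.51 Å at the end of the path.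

The new bond comes to a C5-C3 distance of 1.55 Å in the path's last minimum. At the transition state, the same two atoms stand with a C5-C3 separation of 2.19 Å at the saddle point.

The guess of 2.28 Å for C5-C3 was 0.09 Å too long. The potential aims to copy ωB97M-V with def2-TZVPD. The energy of the separated reactants was raised by four tenths of a kcal/mol, a correction fitted to DFT on steps of this kind.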